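Which path has the lower barrier when this fluorinated diene meets this dinitrile, endo or exo?

Let us start with the drawings and see what sits where. One partner is `F[C:7]([CH:3]=[CH2:6])=[CH2:9]`, a chain of four carbons, C6, C3, C7 and C9, with one double bond between C6 and C3 and another between C7 and C9. The fluorine is bonded to C7, an inner carbon of the chain, right next to the end carbon C9. The two ends, C6 and C9, are methylene ends and carry only hydrogens. The other partner is `N#C/[CH:5]=[CH:1]\C#N`, a double bond between C5 and C1, with one cyano group and one hydrogen on each carbon. The two cyano groups are drawn cis.

Now put the partners together: `F[C:7]([CH:3]=[CH2:6])=[CH2:9].N#C/[CH:5]=[CH:1]\C#N>>N#C[C@H:5]1[CH2:6][CH:3]=[C:7](F)[CH2:9][C@H:1]1C#N`. C6-C5 forms, and C9-C1 forms. C3-C7 rises to a double bond. C6-C3 drops to a single bond, C7-C9 drops to a single bond, and C5-C1 drops to a single bond. Walk round the product and you count a ring of six carbons: C5, C6, C3, C7, C9 and C1. The fluorine is still on C7, and C5 and C1 each still carry their cyano group.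

Here is the fork. Both paths change exactly this list of bonds, so the bonds do not tell them apart, and they go by their names, endo and exo. The endo path ends at `N#C[C@@H]1CC(F)=CC[C@@H]1C#N`, and the exo path ends at `N#C[C@@H]1CC=C(F)C[C@@H]1C#N`. These two drawings are mirror images, and the hand shown is arbitrary, since each path gives both enantiomers.

A forecaster looking only at the structures would have a view on this fork. The forecaster reasoned that the slim, linear cyano groups would add little cost on the endo path. It reasoned that their pi systems could interact with the central carbons of the diene, C3 and C7. The forecaster argued that the exo path would give up that contact and gain almost nothing in return. The forecaster expected that the endo path would have the lower barrier.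

For the energies, what follows is electronic energy at ωB97M-V/def2-TZVP on geometries from B3LYP-D3(BJ)/def2-SVP in the gas phase wherever nothing else is named, with each barrier counted from the separated molecules. On the two barriers, the blind forecast that the endo path would have the lower barrier does not hold: the barrier in electronic energy above the separated molecules at ωB97M-V/def2-TZVP//B3LYP-D3(BJ)/def2-SVP in the gas phase on the exo path, 18.9 kcal/mol, and that on the endo path, 19.5 kcal/mol, are about the same.

Let us now walk each path to its transition state and look at the geometry. We also need one convention for talking about how far the bonds have come: bond orders are Wiberg bond orders in the IAO basis, at B3LYP-D3(BJ)/def2-SVP. Take the exo path first, where the reacting atoms form a ring of six atoms at the transition state. There are two forming bonds to read. Here, C9-C1 at the exo transition state, 2.22 Å, is shorter than C6-C5, 2.28 Å. The endo path also has a ring of six reacting atoms at its transition state. Reading the same two bonds, C6-C5 at the endo transition state, 2.29 Å, is longer than C9-C1, 2.22 Å.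

Now lay the two structures side by side. Set against each other, the two paths are about the same in the C6-C5 distance, the C9-C1 distance, the mean share of their change in bond order that the two forming bonds have made and the synchronicity, all at the transition state. As for the position along the path, the transition state is early in both paths.

How wide is the gap between the two barriers? The barrier in electronic energy above the separated molecules at ωB97M-V/def2-TZVP//B3LYP-D3(BJ)/def2-SVP in the gas phase of the endo path and that of the exo path lie 0.6 kcal/mol apart, which counts as about the same. Which path, then, can we name? The exo path and the endo path lie too close to name a winner.

Two more comparisons are worth reading before we stop. One concerns the products at the end of each path: the reaction energy in electronic energy between the separate, relaxed molecules of the two sides at ωB97M-V/def2-TZVP//B3LYP-D3(BJ)/def2-SVP in the gas phase on the exo path, -48.1 kcal/mol, and that on the endo path, -48.1 kcal/mol, are about the same. The other comes from the method that gave the geometries: the barrier in electronic energy above the separated molecules at B3LYP-D3(BJ)/def2-SVP in the gas phase on the exo path, 13.2 kcal/mol, and that on the endo path, 13.7 kcal/mol, are about the same.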